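`CC/[C:9]([C:3](=[OH+])[CH:7]=[CH2:8])=[CH:4]\F`

Fluorine and one hydrogen sit on C4, an ethyl group sits on C9, and a protonated carbonyl group, drawn with its positive charge on oxygen, sits on C3 in `CC/[C:9]([C:3](=[OH+])[CH:7]=[CH2:8])=[CH:4]\F>>CC[C:9]1=[C:3](O)[CH+:7][CH2:8][C@H:4]1F`. The step drawn here, read from left to right, is a Nazarov cyclisation. The reactant `[CH2:8]=[CH:7][C:3](=[OH+])/[C:9](=[CH:4]/F)CC` is an open-chain cation, and five of its carbon atoms form the reacting chain: C4, C9, C3, C7 and C8. C4 and C9 are joined by a double bond, and C7 and C8 are joined by another; these two double bonds flank C3, the carbon of the protonated carbonyl group. C8 is the methylene end of a vinyl group and bears two hydrogens, while C7 bears one hydrogen and links C8 to C3. At the opposite end of the chain, C4 bears the fluorine, and C9 links C4 to C3. The reactant has no ring, and its one formal charge stands on the oxygen. The two chain ends, C8 and C4, are the atoms that must be joined. C8-C4 forms as the new bond. C8-C7 drops to a single bond. C9-C4 drops to a single bond. The ethyl group, the fluorine and the oxygen remain on the atoms that carry them in the reactant. The product `CC[C:9]1=[C:3](O)[CH+:7][CH2:8][C@H:4]1F` has a new ring of five carbon atoms, closed by C8-C4. In it, C4 is a stereocentre bearing fluorine and hydrogen, C8 is a ring methylene, and the oxygen is a neutral hydroxyl group. The ring double bond joins the carbon bearing the hydroxyl group to the carbon bearing the ethyl group, and the positive charge is drawn on C7. B3LYP-D3(BJ)/def2-SVP, gas phase, for energies, geometries and harmonic frequencies alike; in this class one molecule passes through the saddle point, and both barriers count from the reactant at its lowest located minimum. Vibrations keep half a quantum each even at absolute zero: the zero-point energy; its change on the way to the saddle point goes into the barrier. In electronic energy 17.6 kcal/mol, with zero-point energy 16.8 kcal/mol: this reaction's correction comes to -0.8 kcal/mol. In the 133 reactions counted for this class the median correction is -0.8 kcal/mol, four in five from -1.0 kcal/mol to -0.5 kcal/mol. A margin of 0.3 kcal/mol around the electronic barrier less 0.8 kcal/mol took in at least four in five of these reactions: keep it for a further reaction. 17.6 kcal/mol less 0.8 kcal/mol leaves 16.8 kcal/mol; computed: 16.8 kcal/mol; the gap, 0.0 kcal/mol, lies inside the margin.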